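Which bonds have to be made and broken in `FC(F)(F)O[C@H:6]1[CH:9]=[CH:3][S:8]1>>FC(F)(F)O/[CH:6]=[CH:9]/[CH:3]=[S:8]`? As drawn, from left to right, this step is a four-electron ring opening of a 2H-thiete. You break one bond, S8-C6, and you join no new pair of atoms. What is the reactant? It is a four-membered ring of C6, C9, C3 and S8, with a double bond between C3 and C9. What sits at C6? A hydrogen and a trifluoromethoxy group, bound through its oxygen, and C6 is a stereocentre as drawn. What do you get? An open chain, with that group at one end and S8 at the other. Now walk along the chain: C9-C6 rises to a double bond, C3-C9 drops to a single bond, and S8-C3 rises to a double bond. Across C9-C6 in the product, the oxygen and C3 stand trans as drawn. The zero of every barrier is the reactant at its lowest located minimum; barriers are told in electronic energy, at B3LYP-D3(BJ)/def2-SVP; no structure was relaxed in a solvent model: each such model acts on the gas-phase geometries as they are. The barrier of this step is 13.9 kcal/mol in the gas phase, 13.8 kcal/mol in a conductor-like polarizable continuum model of toluene: a change of -0.1 kcal/mol. With 106 steps of this class counted, the shift of the barrier has -0.6 kcal/mol as its median and -1.1 kcal/mol to -0.1 kcal/mol as the span of eight in ten; this step, itself counted, lies at the upper edge of that span. If a further step of this class is in question, the barrier in the gas phase less 0.6 kcal/mol serves as the estimate of the one in the conductor-like model of toluene, in most cases within 0.5 kcal/mol, the span's greatest distance from the median; no error of a continuum model is in that margin, only the spread of the shift; the margin of this class is larger than half of its median shift (0.5 kcal/mol against 0.6 kcal/mol): in eight of ten counted steps the barrier shifts the same way, by -1.1 kcal/mol at one end and -0.1 kcal/mol at the other, so the class gives the direction and not the size. For the step at hand, 13.9 kcal/mol less 0.6 kcal/mol gives 13.3 kcal/mol, while the conductor-like model of toluene gives 13.8 kcal/mol, and that leaves 0.5 kcal/mol, inside the margin; without the 0.6 kcal/mol of the rule the gap is 0.1 kcal/mol, the smaller of the two: here the 0.6 kcal/mol takes the estimate further off.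

How often such an estimate holds was counted on some computed cases of the class; for further cases it may hold less often.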